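`O=[C:7]1[CH2:1]/[C:8](=C\c2ncco2)[O:3]1`

C1-C8 and C7-O3 are the two bonds that break in `O=[C:7]1[CH2:1]/[C:8](=C\c2ncco2)[O:3]1>>O=[C:7]=[CH2:1].C(c1ncco1)=[C:8]=[O:3]`. The step drawn here, read from left to right, is a [2+2] cycloreversion of a 4-alkylidene beta-lactone to two ketenes. The reactant `O=[C:7]1[CH2:1]/[C:8](=C\c2ncco2)[O:3]1` holds a four-membered ring of C7, C1, C8 and O3. C7 is the carbonyl carbon of the lactone, and it is bonded to the ring oxygen O3. C1 is a methylene carbon that links C7 to C8. C8 is bonded to O3 and carries an exocyclic double bond to a carbon with one hydrogen, and that carbon bears an oxazole ring, attached through the ring carbon that lies between the nitrogen and the oxygen. C7 and C1 make up one product: C1-C7 rises to a double bond, and with the carbonyl oxygen on C7 this gives the unsubstituted ketene `C=C=O`. C8 and O3 belong to the other product: O3-C8 rises to a double bond, and this gives `O=C=Cc1ncco1`, the ketene that carries the oxazole ring. Every barrier is taken from the reactant at its lowest located minimum; one level serves throughout, B3LYP-D3(BJ)/def2-SVP, and the energies are electronic; nothing was optimised in a solvent model: the gas-phase geometries are kept, and the energy in such a model is computed on them as they are. From the gas phase to a conductor-like polarizable continuum model of acetonitrile this step's barrier goes from 38.4 kcal/mol to 33.7 kcal/mol; the shift with the change of medium is -4.7 kcal/mol. Taking the 55 counted steps of the class together, the barrier shifts by a median of -4.7 kcal/mol, in eight of ten steps by -7.1 kcal/mol to -2.9 kcal/mol; this step, itself counted, lies within that span. Should a further step of the class come up, its barrier in the gas phase less 4.7 kcal/mol stands for the one in the conductor-like model of acetonitrile; the margin that goes with the estimate is 2.4 kcal/mol, the farthest that the span runs from its median; the margin is on the shift alone, not on how true the continuum model is; with 2.4 kcal/mol of margin on 4.7 kcal/mol, eight cases of ten share the sign of the shift, while its size runs from -7.1 kcal/mol to -2.9 kcal/mol. Put to this step, the rule gives 38.4 kcal/mol less 4.7 kcal/mol, or 33.7 kcal/mol: to the tenth the barrier computed in the conductor-like model of acetonitrile; the barrier in the gas phase, left as it is, lies 4.7 kcal/mol from the value computed in the conductor-like model of acetonitrile.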